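The reactant carries, on a single carbon, two methyl groups, an isocyanate group and a carboxylic acid group. The whole step as drawn is `C[C:8](C)([N:7]=[C:5]=[O:1])[C:9](=O)O>>C[C:8](C)=[N+:7]=[C-:5][O:1][C:9](=O)O`. The carboxyl carbon leaves the central carbon and lands on the isocyanate oxygen: C8-C9 breaks and C9-O1 forms.

Atom by atom, the IAO charge, at B3LYP-D3(BJ)/def2-SVP, in e at the reactant end of the path, then at the transition state, then at the product end: C5 0.50, 0.29, 0.03; O1 -0.36, -0.28, -0.28; C9 0.51, 0.42, 0.65; C8 0.12, 0.17, 0.16; N7 -0.33, -0.22, -0.08.

C5 is the middle carbon of the isocyanate group, held between N7 and O1, and among the labelled atoms C5 has become more negative by 0.21 e on the way to the transition state, more than any other. In the drawing C5 sits next to O1, one end of the new bond C9-O1, and lies two atoms away from C8. N7 is the isocyanate nitrogen, bonded to C8 on one side and to C5 on the other, and the largest shift toward positive charge among the labelled atoms on the way to the transition state is N7's: 0.11 e. N7 is the direct neighbour of C8, one end of the C8-C9 bond.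

Bond by bond, the Wiberg order (IAO basis, at B3LYP-D3(BJ)/def2-SVP) at the reactant end of the path, the transition state, the product end: C9-O1 0.01, 0.34, 1.01; C8-C9 0.91, 0.24, 0.01; C5-O1 1.88, 1.71, 1.05; C8-N7 0.97, 1.44, 1.66.

C9, the carboxyl carbon with its own carbonyl oxygen and hydroxyl group, is the common end of both bonds, and of the bonds that form or break, C8-C9, which breaks, has come furthest at the transition state, 74% of its change in bond order, and C9-O1, which forms, least, 34%. The synchronicity at the transition state is 0.63: it is counted only over the bonds that form or break (C9-O1 and C8-C9), not over those that only change their order, and 1 would mean that all of them have gone through the same share of their change in bond order. In the mode that belongs to the single imaginary frequency of 491i cm-1 at the transition state, C9-O1 and C8-C9 share the stretching of the two forming and breaking bonds about evenly: 50% and 50%.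

For this migration of the carboxyl group from C8 to O1 the calculation gives a barrier of 99.0 kcal/mol in electronic energy above the minimum at the reactant end of the path at ωB97M-V/def2-TZVP//B3LYP-D3(BJ)/def2-SVP in the gas phase.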